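In `CC(C)[C:10]1=[CH:8][CH2:6][S:4](=O)(=O)[CH2:2][CH:1]=[CH:9]1` the sulfur S4 carries two oxygens and is bonded to two methylene carbons, C2 and C6. The ring holds seven atoms. C2 is joined to C1, which is double-bonded to C9, and C6 is joined to C8, which is double-bonded to C10. C9 and C10 are linked by a single bond, and the isopropyl group stands on C10.

The step as drawn is `CC(C)[C:10]1=[CH:8][CH2:6][S:4](=O)(=O)[CH2:2][CH:1]=[CH:9]1>>CC(C)/[C:10]([CH:8]=[CH2:6])=[CH:9]/[CH:1]=[CH2:2].O=[S:4]=O`.

The step drawn here, read from left to right, is a cheletropic loss of sulfur dioxide from a 2,7-dihydrothiepine 1,1-dioxide to a hexa-1,3,5-triene whose middle double bond is cis along the chain.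

The drawing shows that C2-S4 and C6-S4 break, and S4 leaves with both oxygens as sulfur dioxide. C6-C8 rises to a double bond, C10-C9 rises to a double bond and C1-C2 rises to a double bond, while C8-C10 drops to a single bond and C9-C1 drops to a single bond.

From these structures one would expect sulfur dioxide to be a good leaving fragment. The forecaster reasoned that the two broken carbon-sulfur bonds would be paid for by the new carbon-carbon pi bonds and by a conjugated triene. It reasoned that this ring should accommodate the required twisting easily, and it expected the gain in conjugation to ease the barrier as well. For the energy of the whole step the forecaster expected an uphill reaction, since it reasoned that the new pi bonds would be individually weaker than the two sigma bonds to sulfur. It thought that conjugation would keep that cost down.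

What follows is electronic energy at ωB97M-V/def2-TZVP on geometries from B3LYP-D3(BJ)/def2-SVP in the gas phase wherever nothing else is named, with each barrier counted from the reactant at its lowest located minimum. The computed path crosses a 38.5 kcal/mol barrier in electronic energy above the reactant at its lowest located minimum at ωB97M-V/def2-TZVP//B3LYP-D3(BJ)/def2-SVP in the gas phase. The blind forecast of 32.0 kcal/mol for the barrier in electronic energy above the reactant at its lowest located minimum at ωB97M-V/def2-TZVP//B3LYP-D3(BJ)/def2-SVP in the gas phase was 6.5 kcal/mol too low.

Zero-point energy is the vibrational energy that a molecule keeps even in its lowest vibrational state. With this term the step shows a 35.6 kcal/mol barrier in electronic energy with zero-point energy above the reactant at its lowest located minimum at ωB97M-V/def2-TZVP//B3LYP-D3(BJ)/def2-SVP in the gas phase. Enthalpy comes next, with a 36.3 kcal/mol barrier in enthalpy above the reactant at its lowest located minimum at ωB97M-V/def2-TZVP//B3LYP-D3(BJ)/def2-SVP in the gas phase. The harmonic treatment of free energy brings a 34.1 kcal/mol barrier in free energy (harmonic, 1 atm) above the reactant at its lowest located minimum at ωB97M-V/def2-TZVP//B3LYP-D3(BJ)/def2-SVP in the gas phase. A change of standard state gives a 34.1 kcal/mol barrier in free energy (harmonic, 1 M) above the reactant at its lowest located minimum at ωB97M-V/def2-TZVP//B3LYP-D3(BJ)/def2-SVP in the gas phase. The treatment of the low modes brings a 34.4 kcal/mol barrier in free energy (low modes after Grimme, 1 atm) above the reactant at its lowest located minimum at ωB97M-V/def2-TZVP//B3LYP-D3(BJ)/def2-SVP in the gas phase. With the standard state changed once again, the step shows a 34.4 kcal/mol barrier in free energy (low modes after Grimme, 1 M) above the reactant at its lowest located minimum at ωB97M-V/def2-TZVP//B3LYP-D3(BJ)/def2-SVP in the gas phase.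

The count can also start from the end of the path itself, which gives a 38.5 kcal/mol barrier in electronic energy above the minimum at the reactant end of the path at ωB97M-V/def2-TZVP//B3LYP-D3(BJ)/def2-SVP in the gas phase.

The step leads to the triene and sulfur dioxide. The path ends with a 21.6 kcal/mol reaction energy in electronic energy between the minima at the two ends of the path at ωB97M-V/def2-TZVP//B3LYP-D3(BJ)/def2-SVP in the gas phase. The same two ends show an 8.9 kcal/mol reaction energy in electronic energy between the minima at the two ends of the path at B3LYP-D3(BJ)/def2-SVP in the gas phase. The separate molecules show a 22.7 kcal/mol reaction energy in electronic energy between the separate, relaxed molecules of the two sides at ωB97M-V/def2-TZVP//B3LYP-D3(BJ)/def2-SVP in the gas phase. The blind forecast of 7.0 kcal/mol for the reaction energy in electronic energy between the separate, relaxed molecules of the two sides at ωB97M-V/def2-TZVP//B3LYP-D3(BJ)/def2-SVP in the gas phase was 15.7 kcal/mol too low.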